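Student: How far can someone get with this propane step from the drawn structures alone, and how far off does that leave them?

Tutor: Let us begin with what the forecaster could see, and what not. It had the structures, the bonds that change, the level and the medium in front of it, and it saw no number of the calculation. The reaction as drawn is `C[CH2:9]C.[H]/[N:2]=[CH:8]/[CH:3]=[C:5]=[NH:4]>>[H]/[N:4]=[C:5](/[CH:3]=[CH:8]\[NH2:2])[CH:9](C)C`. Partner A is `C[CH2:9]C`, which bears H9 and C9, and partner B is `[H]/[N:2]=[CH:8]/[CH:3]=[C:5]=[NH:4]`, which bears N2, C3, N4, C5 and C8.

Read the drawing slowly, atom by atom. The central carbon of propane, C9, carries H9 and two methyl groups. In partner B the chain runs from N2 through C8 and C3 to C5 and ends at N4. N2 is doubly bonded to C8, C3 is doubly bonded to C5, and C5 is doubly bonded to N4. In the product, C9 sits on C5 and the former H9 sits on N2. Two bonds form, C9-C5 and N2-H9, and one breaks, C9-H9. Along the chain, N2-C8 drops to a single bond, C3-C8 rises to a double bond and C5-C3 drops to a single bond. The atoms C9, C5, C3, C8, N2 and H9 make up the ring of the transition state, and N4 stands outside it.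

Now follow the forecaster's reasoning. The forecaster reasoned that the difficulty would lie on the alkane side. It thought a saturated secondary carbon-hydrogen bond would be strong and unpolarized. It reasoned that propane would offer no pi system or lone pair to lower the cost of breaking that bond. It expected help from C5 as an electrophilic carbon and from N2 as the receiver of the hydrogen, since a bond to nitrogen should be strong. It concluded that the barrier would be of the kind that belongs to alkane carbon-hydrogen activation by an organic cumulene. The forecaster judged that the breaking bond would be strong and the reaction exothermic; it concluded that the transition state should be central. It expected C9-H9 to be appreciably stretched, with H9 on its way to N2. The forecaster assumed that C9-C5 would still be long, since carbon-carbon bond formation should trail the hydrogen transfer.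

With that in mind, we can turn to the calculation, and energies come first. Energies are given in electronic energy at M06-2X/def2-TZVP//B3LYP-D3(BJ)/def2-SVP in the gas phase, unless something else is named, and a barrier is counted from the complex of the two partners. Start with the cost of bringing each partner to its shape at the saddle point. The electronic distortion energy of partner B at B3LYP-D3(BJ)/def2-SVP in the gas phase, 17.0 kcal/mol, is smaller than that of partner A, 43.1 kcal/mol. The two distorted partners then meet with an electronic interaction energy of -20.6 kcal/mol between the two distorted partners at the transition state at B3LYP-D3(BJ)/def2-SVP in the gas phase. Look at the frontier orbitals of the two molecules as well. The gap from the HOMO of partner A to the LUMO of partner B at B3LYP-D3(BJ)/def2-SVP, 8.0 eV, and the gap from the HOMO of partner B to the LUMO of partner A at B3LYP-D3(BJ)/def2-SVP, 7.9 eV, are about the same. The step as a whole comes with a reaction energy in electronic energy between the minima at the two ends of the path at M06-2X/def2-TZVP//B3LYP-D3(BJ)/def2-SVP in the gas phase that comes to -27.0 kcal/mol.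

How high is the barrier itself? Keeping the structures of the saddle point and of the minima on both sides as B3LYP-D3(BJ)/def2-SVP gave them, the barrier in electronic energy above the complex of the two partners in the gas phase is 43.4 kcal/mol at B3LYP-D3(BJ)/def2-SVP, 50.9 kcal/mol at ωB97M-V/def2-TZVP and 49.4 kcal/mol at M06-2X/def2-TZVP. The blind forecast of 38.0 kcal/mol for the barrier in electronic energy above the complex of the two partners at M06-2X/def2-TZVP//B3LYP-D3(BJ)/def2-SVP in the gas phase was 11.4 kcal/mol too low.

Next come the geometries, beginning with the bond that breaks. The path opens with C9-H9 at 1.10 Å at the reactant end of the path and reaches C9-H9 at 1.51 Å at the transition state. The forecast of 1.35 Å for C9-H9 was 0.16 Å too short.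

What about the new carbon-carbon bond? It ends as C9-C5 at 1.54 Å at the product end of the path, and the saddle point has C9-C5 at 2.53 Å at the transition state. For this distance, the forecast of 2.20 Å for C9-C5 was 0.33 Å too short.

The bond to nitrogen belongs in the same view: the product end has N2-H9 at 1.01 Å at the product end of the path, and the saddle point has N2-H9 at 1.22 Å at the transition state.

That leaves the look of the transition state, and here we need another measure. Bond orders are Wiberg bond orders in the IAO basis and charges are IAO charges, at B3LYP-D3(BJ)/def2-SVP. The saddle point carries a bond order of 0.26 for C9-C5 at the transition state, a bond order of 0.53 for N2-H9 and a bond order of 0.35 for C9-H9. Inside the chain of partner B it has a bond order of 1.51 for N2-C8, a bond order of 1.36 for C3-C8 and a bond order of 1.39 for C5-C3. The bond outside the ring shows a bond order of 2.12 for C5-N4. The travelling hydrogen carries 0.14 e on H9 at the reactant end of the path, and at the saddle point it has 0.22 e on H9 at the transition state.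

Each of the three main bonds can also be placed on its own scale from start to finish. C9-C5 stands at 27% of its change in bond order, N2-H9 stands at 57% of its change in bond order and C9-H9 stands at 63% of its change in bond order. At the transition state, N2-H9 is further along than C9-C5, and at the transition state, C9-C5 is less advanced than C9-H9. The path runs in one stage, and along the path C9-H9 and N2-H9 change together. The three forming and breaking bonds have made 49% of their change in bond order on average at the transition state. As to the look of the saddle point, the blind forecast that the transition state would be central holds: this is a central transition state.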